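Notes for later. Start at the reactant end of the path and read the drawing: `Cn1cc(C(F)(F)F)[n:8][c:5]1[N:4]=[N+:7]=[N-:1]>>Cn1cc(C(F)(F)F)[n:8]2[c:5]1[n:4][n:7][n:1]2`. As drawn, from left to right, this step is an azide-tetrazole ring closure.

The reactant has one ring of five atoms, three carbons and two nitrogens, with a methyl group on one nitrogen and a trifluoromethyl group on a carbon. Now the labels. C5 is bonded to N8 and to the methyl-bearing nitrogen, and it carries the azide chain: N4, then N7, then N1, with N1 at the free end. N7 bears the formal plus and N1 the formal minus. N8 is the ring nitrogen with no substituent. In the reactant N8 and N1 are unbonded. In the product they are bonded, so N8-N1 is the new bond. The product as drawn has two five-membered rings sharing one bond, and it carries no formal charges. One bond forms in the drawing and none breaks.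

What is open? How high is the barrier from this reactant? Where on the path does the transition state lie? Does the path run in a single stage, or does it pass through an intermediate? How far has N8-N1 come at the transition state? And what is the energy gap between the two ends of the path?

Conventions for these notes: the level is B3LYP-D3(BJ)/def2-SVP in the gas phase and the energies are given in electronic energy, unless something else is named; a barrier is counted from the minimum at the reactant end of the path. Also, bond orders are Wiberg bond orders in the IAO basis and charges are IAO charges.

The gap to watch is the one between N8 and N1. At 4% of the stretch of the path in which the bonds change the electronic energy at B3LYP-D3(BJ)/def2-SVP in the gas phase is 18.8 kcal/mol above the minimum at the reactant end of the path, with N8-N1 at 2.40 Å (bond order 0.10).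

The next thing to look at is the top of the climb. Where does the transition state lie? The transition state lies at 56% of the stretch of the path in which the bonds change. Looking at N8 and N1 there: at 56% of the stretch of the path in which the bonds change the electronic energy at B3LYP-D3(BJ)/def2-SVP in the gas phase is 27.6 kcal/mol above the minimum at the reactant end of the path, with N8-N1 at 1.86 Å (bond order 0.56).

How high is that top? The calculation gives a barrier in electronic energy above the minimum at the reactant end of the path at B3LYP-D3(BJ)/def2-SVP in the gas phase that comes to 27.6 kcal/mol. Beside it stands a barrier in electronic energy above the minimum at the reactant end of the path at ωB97M-V/def2-TZVP//B3LYP-D3(BJ)/def2-SVP in the gas phase that comes to 25.7 kcal/mol.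

On its place between the two ends, judged by how far the bond changes have come, the transition state is central. And the shape of the whole profile? The path runs in one stage. For the new bond itself, N8-N1 is half changed at 59% of the stretch of the path in which the bonds change.

Past the top, the same two atoms are the thing to look at. At 98% of the stretch of the path in which the bonds change the electronic energy at B3LYP-D3(BJ)/def2-SVP in the gas phase is 18.2 kcal/mol above the minimum at the reactant end of the path, with N8-N1 at 1.43 Å (bond order 1.09).

The point at 98% of that stretch is not the path's end: its energy stands 3.3 kcal/mol above the minimum at the product end of the path. The step carries a 14.9 kcal/mol reaction energy in electronic energy between the minima at the two ends of the path at B3LYP-D3(BJ)/def2-SVP in the gas phase.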